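What changes when this ketene meets this ring alkene, and how high is the barrier?

Start with the groups on the reacting atoms, as drawn in `CO[CH:5]=[C:8]=O.C1CO[CH:3]=[CH:2]C1>>CO[C@@H:5]1[C:8](=O)[C@H:3]2OCCC[C@@H:2]12`. In the ketene, C5 carries a methoxy group and one hydrogen. Its neighbour C8 carries no hydrogen: it has a double bond to C5 on one side and a double bond to its oxygen on the other. The second molecule is a six-membered ring made of one oxygen and five carbons. C3 and C2 are the two ring carbons joined by the double bond. C3 carries one hydrogen and is bonded to the ring oxygen. C2 carries one hydrogen and is bonded to a ring methylene group. Three methylene groups link C2 back to the ring oxygen, and none of them takes part in the change.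

As drawn, from left to right, this step is a [2+2] cycloaddition of a ketene with an alkene to a cyclobutanone.

Four carbons react, and the labels pair them. C5 of the ketene meets C2 of the ring, and the new bond C5-C2 forms. C8 of the ketene meets C3 of the ring, and the new bond C8-C3 forms. In the same step, C5-C8 drops to a single bond, and C3-C2 drops to a single bond. The double bond from C8 to its oxygen appears on both sides of the arrow.

What is new in the product is a four-membered ring of C5, C8, C3 and C2, which shares the C3-C2 bond with the six-membered ring. C5 now bears the methoxy group and one hydrogen, C8 is a carbonyl carbon, and C3 and C2 each keep one hydrogen. The drawing gives C5, C3 and C2 each a defined configuration.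

In this class two molecules meet at the saddle point; level, geometries and harmonic frequencies: B3LYP-D3(BJ)/def2-SVP, gas phase; both barriers count from the separated molecules. The energy that vibrations keep at absolute zero, the zero-point energy, differs between starting point and saddle point: that difference is added. The barrier goes from 12.1 kcal/mol in electronic energy to 13.7 kcal/mol with zero-point energy: by +1.6 kcal/mol. 86 reactions of the class are counted: their median correction is +1.4 kcal/mol, and four of five run from +0.9 kcal/mol to +1.9 kcal/mol. What to try on a further reaction of the class: add 1.4 kcal/mol, allow a margin of 0.5 kcal/mol; at least four cases in five stayed inside that. For this reaction the sum is 13.5 kcal/mol, the computed barrier 13.7 kcal/mol: a gap of 0.2 kcal/mol, inside the margin.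

How often such an estimate holds was counted on some computed cases of the class; for further cases it may hold less often.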